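`C[c:6]1o[c:7](C)[cH:8][cH:4]1.COC[C:2](C)=[S:3]`

Bonds to make: C6-C2 and C7-S3, both new, in `C[c:6]1o[c:7](C)[cH:8][cH:4]1.COC[C:2](C)=[S:3]>>COC[C@:2]1(C)[C@@:6]2(C)O[C@:7](C)([CH:8]=[CH:4]2)[S:3]1`. Nothing is drawn as breaking outright. The rest is bookkeeping of the double bonds: C2-S3 drops to a single bond, C6-C4 drops to a single bond, C8-C7 drops to a single bond, and C4-C8 rises to a double bond.

Sort out the partners. The diene is `C[c:6]1o[c:7](C)[cH:8][cH:4]1`, a five-membered ring with an oxygen between C6 and C7, and each of those two carbons carries a methyl group. C4 and C8 are the two inner carbons, each with one hydrogen; C4 is bonded to C6 and C8 to C7. The dienophile is `COC[C:2](C)=[S:3]`, with C2-S3 as its carbon-sulfur double bond. C2 carries a methyl group and a methoxymethyl group, and S3 carries nothing else. So C2 goes to C6 and S3 goes to C7. The diene is symmetric as drawn, so which end takes C2 makes no difference to the connectivity.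

In the product, C6, C2, S3, C7, C8 and C4 make a six-membered ring, the oxygen bridges C6 and C7, and C4-C8 is the one double bond left.

So where is the fork? The bonds are the same on both paths, and so is the connectivity of the product. The difference is a name, endo or exo, counted by the methoxymethyl group on C2. The endo path leads to `COC[C@@:2]1(C)[S:3][C@@:7]2(C)[CH:8]=[CH:4][C@:6]1(C)O2`, the exo path to `COC[C@:2]1(C)[S:3][C@@:7]2(C)[CH:8]=[CH:4][C@:6]1(C)O2`. As drawn, these two products have opposite configuration at C2, all else equal.

Open questions for myself. How high is the barrier on each path? Is there a gap between the two, and in which direction? Do the two saddle points differ in the distances of the forming bonds, or in the charges on the reacting atoms? Do the two products differ in energy?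

Start with the shape of the saddle points. On each path the reacting atoms form a ring of six atoms, one endo, one exo. How far has each path come by then? Bond orders are Wiberg bond orders in the IAO basis and charges are IAO charges, at B3LYP-D3(BJ)/def2-SVP. On position, the transition state is central in both paths.

Now the heights. Both paths start from the same two molecules. Unless something else is named, barriers are counted from the separated molecules and given in electronic energy, in the gas phase, at ωB97M-V/def2-TZVP//B3LYP-D3(BJ)/def2-SVP. Putting the two saddle points side by side, going from the exo path to the endo path lowers the barrier in electronic energy above the separated molecules at ωB97M-V/def2-TZVP//B3LYP-D3(BJ)/def2-SVP in the gas phase by 1.1 kcal/mol, from 11.9 kcal/mol to 10.8 kcal/mol. As for the verdict between the two, the endo path is favoured over the exo path, of the paths computed.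

Then to the geometries, one question at a time. Where do the C6-C2 and C7-S3 distances stand on the two paths, and how do the charges on C6, C7, C2 and S3 compare? The two paths are about the same in the C6-C2 distance, the C7-S3 distance, the charge on C6, the charge on C7, the charge on C2 and the charge on S3, all at the transition state.

Next the products, endo against exo. The reaction energy in electronic energy between the separate, relaxed molecules of the two sides at ωB97M-V/def2-TZVP//B3LYP-D3(BJ)/def2-SVP in the gas phase on the exo path, -14.4 kcal/mol, and that on the endo path, -15.0 kcal/mol, are about the same.

Last, the heights again, this time straight from the energies of the geometry optimisation. The barrier in electronic energy above the separated molecules at B3LYP-D3(BJ)/def2-SVP in the gas phase on the exo path, 7.6 kcal/mol, and that on the endo path, 6.9 kcal/mol, are about the same.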